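What does the transition state look like when the substrate, the acetyl dimethylaminopyridinium and the acetate meet in one step? The reaction as drawn is `Cc1ncnc(N2C[C@@H](C)N(c3ccnc([C@@H](C)[OH:2])n3)[C@@H](C)C2)n1.CN(C)c1cc[n+:8]([C:4](C)=O)cc1.C[C:5](=O)[O-:7]>>Cc1ncnc(N2C[C@@H](C)N(c3ccnc([C@@H](C)[O:2][C:4](C)=O)n3)[C@@H](C)C2)n1.C[C:5](=O)[OH:7].CN(C)c1cc[n:8]cc1`. The step is an acyl transfer from an acyl pyridinium ion to an alcohol, with a carboxylate taking the proton.

The substrate carries its hydroxyl group on a secondary carbon. O2 bears H2, and the carbon holding O2 also carries a methyl group. That same carbon is bonded to a ring carbon flanked by two ring nitrogens. In the acetyl dimethylaminopyridinium, C4 bears a methyl group and a doubly bonded oxygen and is bonded to N8. N8 is a ring nitrogen with a formal positive charge, and a dimethylamino group stands para to it. In the acetate, O7 is bonded to C5 and has a formal negative charge. As drawn, O2-C4 forms and C4-N8 breaks, while O2-H2 breaks and H2-O7 forms.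

What lengths do O2-C4 and C4-N8 take at the transition state, and on which side of the gap between O2 and O7 does H2 lie? The bonds drawn only on the left appear with C4-N8 of length 1.47 Å at the path's reactant end and O2-H2 measuring 0.99 Å at the path's start. The calculation gives 1.92 Å for O2-C4 and 1.27 Å for H2-O7 and 1.54 Å for C4-N8 and 1.15 Å for O2-H2 in the transition structure. The bonds drawn only on the right appear with an O2-C4 separation of 1.36 Å at the path's end and H2-O7 measuring 0.98 Å at the end of the path.

What bond orders go with those lengths? The Wiberg bond orders come from GFN2-xTB. The two bonds around the incoming oxygens show an O2-C4 bond order of 0.32 at the saddle point and an H2-O7 bond order of 0.35. The other two bonds show a C4-N8 bond order of 0.80 and an O2-H2 bond order of 0.46. The acetate contributes a C5-O7 bond order of 1.38.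

How large is the barrier, and what energy separates the two sides of the step? The zero is the minimum at the start of the path, with gas-phase electronic energy; in that minimum the molecules form a single complex. The neural network potential OrbMol v2 produced both energies and geometries. The potential approximates ωB97M-V/def2-TZVPD. A small network taught on like steps at the potential's target DFT level adjusted the electronic energies and left the geometries unchanged. The optimised structures give a 6.7 kcal/mol barrier. This step carries an energy change of -16.9 kcal/mol between the path's two minima, where the products stay together as one complex. The start is one located arrangement of the partners, in one conformer, which need not be the lowest. Zero-point energy is not part of the electronic energies, and a hydrogen moves in this step. The path ends with the pyridine off the carbon, and a shallow adduct in between cannot be ruled out at the reference level.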